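The question is how high the barrier of the step `COC[C:2](=[CH2:6])[CH2:3][S:9][C:7]#[N:4]>>COC[C:2]([CH2:6][N:4]=[C:7]=[S:9])=[CH2:3]` lies, how long the bonds that form and break are at its transition state, and what that transition state looks like.

The forecaster could see the structures, the bonds that change, the level, the medium and what was asked; it could see no number of the calculation. The step drawn here, read from left to right, is a [3,3]-sigmatropic rearrangement of an allylic cyanate or thiocyanate to an isocyanate or isothiocyanate. In the reactant, C3 carries S9, S9 carries C7, and C7 is triply bonded to N4. C3 is also joined to C2, which carries the methoxymethyl group and a double bond to C6. The bond N4-C6 forms and S9-C3 breaks. C3-C2 rises to a double bond and C2-C6 drops to a single bond, while N4-C7 drops to a double bond and C7-S9 rises to a double bond. The reacting atoms form a ring of six atoms at the transition state: C2, C3, S9, C7, N4 and C6. For the analysis of the bonds, charges are IAO charges and bond orders are Wiberg bond orders in the IAO basis, at B3LYP-D3(BJ)/def2-SVP.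

The forecaster reasoned that a large soft atom like sulfur would make a long weak bond to carbon, and that breaking it would be cheap. The forecaster argued that the methoxymethyl group on C2 would leave the barrier close to that of the unsubstituted parent. The forecaster concluded with a definite figure for the barrier. The forecaster expected a third-row atom in the ring to give stretched bonds at the transition state. S9-C3 should be stretched past its normal length, and N4-C6 should still be long. Both bonds should stand near the midpoint of their changes, so the transition state should be central.

Now the calculation. The level is ωB97M-V/def2-TZVP//B3LYP-D3(BJ)/def2-SVP in the gas phase, the energies are given in free energy (harmonic, 1 atm) and a barrier is counted from the minimum at the reactant end of the path, unless something else is named. The climb to the saddle point comes out as a 28.8 kcal/mol barrier at ωB97M-V/def2-TZVP//B3LYP-D3(BJ)/def2-SVP in the gas phase, in free energy (harmonic, 1 atm), above the minimum at the reactant end of the path. The blind forecast of 27.0 kcal/mol for the barrier in free energy (harmonic, 1 atm) above the minimum at the reactant end of the path at ωB97M-V/def2-TZVP//B3LYP-D3(BJ)/def2-SVP in the gas phase turned out 1.8 kcal/mol too low, which counts as a hit. For the step as a whole, the calculation reaches a -1.0 kcal/mol reaction energy at ωB97M-V/def2-TZVP//B3LYP-D3(BJ)/def2-SVP in the gas phase, in free energy (harmonic, 1 atm), between the minima at the two ends of the path.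

The saddle point has a single imaginary frequency of 288i cm-1. The new bond ends the path with N4-C6 at 1.43 Å at the product end of the path; the optimised structure of the saddle point has N4-C6 at 2.12 Å at the transition state. The forecast of 2.10 Å for N4-C6 turned out 0.02 Å too short, which counts as a hit. The bond to sulfur begins with S9-C3 at 1.87 Å at the reactant end of the path, and the saddle point shows S9-C3 at 2.59 Å at the transition state. The forecast of 2.45 Å for S9-C3 turned out 0.14 Å too short, which counts as a hit.

What do the bond orders show at that point? The two bonds that form and break stand at a bond order of 0.32 for N4-C6 and a bond order of 0.32 for S9-C3. The part of the ring between S9 and N4 has a bond order of 1.53 for C7-S9 and a bond order of 2.39 for N4-C7. The three carbons C3, C2 and C6 have a bond order of 1.50 for C3-C2 and a bond order of 1.41 for C2-C6.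

Charge moves as well. S9 passes from 0.23 e on S9 at the reactant end of the path to 0.01 e on S9 at the transition state. N4 passes from -0.23 e on N4 at the reactant end of the path to -0.30 e on N4 at the transition state. At one carbon end, C3 passes from -0.30 e on C3 at the reactant end of the path to -0.22 e on C3 at the transition state. At the other, C6 passes from -0.28 e on C6 at the reactant end of the path to -0.15 e on C6 at the transition state.

What remains is the course of the path. The path has a single stage. As for the timing, along the path S9-C3 changes before N4-C6. The saddle point carries a synchronicity of 0.66 at the transition state. Of the stretching of the two forming and breaking bonds in the imaginary mode, N4-C6 makes up 70%. In terms of progress, N4-C6 has made 33% of its change in bond order at the transition state, and S9-C3 has made 66% of its change in bond order. Against the forecast that both bonds would stand near the midpoint of their changes, N4-C6 falls short of the midpoint and S9-C3 lies past it. At the transition state, N4-C6 is less advanced than S9-C3. The two forming and breaking bonds have made 49% of their change in bond order on average at the transition state. The blind forecast that the transition state would be central holds: this is a central transition state.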